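`[CH:5]#[N+:6][NH-:4].CO/[CH:2]=[CH:9]/[N+](=O)[O-]`

Bonds C5-C2 and N4-C9 have to be made in `[CH:5]#[N+:6][NH-:4].CO/[CH:2]=[CH:9]/[N+](=O)[O-]>>CO[C@H:2]1[CH:5]=[N:6][NH:4][C@@H:9]1[N+](=O)[O-]`, and no bond has to be broken outright. The step drawn here, read from left to right, is a 1,3-dipolar cycloaddition of a nitrile imine to an alkene.

What does the nitrile imine `[CH:5]#[N+:6][NH-:4]` bring to the step? It brings a chain of three atoms: C5, N6 and N4. C5 carries one hydrogen and is joined to N6 by a triple bond. N6 carries the formal positive charge and is joined to N4 by a single bond. N4 carries one hydrogen and the formal negative charge.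

What does the alkene `CO/[CH:2]=[CH:9]/[N+](=O)[O-]` bring? It brings the double bond C2-C9. C2 carries one hydrogen and the methoxy group, attached through its oxygen. C9 carries one hydrogen and the nitro group, attached through its nitrogen.

Which atom meets which? The ends of the chain are C5 and N4. C5 bonds to C2, the carbon with the methoxy group, and N4 bonds to C9, the carbon with the nitro group. At the saddle point the reacting atoms form a ring of five atoms.

What becomes of the multiple bonds? C5-N6 drops to a double bond, and C2-C9 drops to a single bond.

What is new in the product `CO[C@H:2]1[CH:5]=[N:6][NH:4][C@@H:9]1[N+](=O)[O-]`? It has a five-membered ring of three carbons and two nitrogens. The formal charges on N6 and N4 are gone, and N4 keeps its hydrogen. C2 and C9 are now stereocentres, each drawn with a defined configuration.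

Gas phase, electronic energies, barriers from the separated molecules; the geometries come from B3LYP-D3(BJ)/def2-SVP. At M06-2X/def2-TZVP this step's barrier is 9.1 kcal/mol, at ωB97M-V/def2-TZVP 8.5 kcal/mol: a move by -0.6 kcal/mol. Over 173 steps of the class, computed alike, that change has a median of -1.2 kcal/mol; its middle eight tenths run from -1.7 kcal/mol to -0.7 kcal/mol: this step lies over the upper end of that span. For a next step of this class computed alike: add the class's median to the barrier at M06-2X/def2-TZVP and allow for 0.5 kcal/mol: so near the sum came to the barrier at ωB97M-V/def2-TZVP in eight of ten or more of these steps. For this step the sum is 7.9 kcal/mol and the barrier at ωB97M-V/def2-TZVP 8.5 kcal/mol: 0.6 kcal/mol apart, outside the allowance.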